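What can be read off `[H]/N=[C:3](/C#N)[C:1](=[O:7])[N:8](C)O` before any number is known? The carbonyl carbon C1 sits between two neighbours. One is the imine carbon C3, which carries a cyano group and the imine nitrogen. The other is N8, which carries a methyl group and a hydroxyl group. O7 is double-bonded to C1. In the products, `[O+:7]#[C-:1]` and `[H]/N=[C:3](/C#N)[N:8](C)O`, C1 keeps only O7. Two bonds break, C1-C3 and N8-C1, and one new bond forms, N8-C3. The three reacting atoms make a three-membered ring at the saddle point.

What would one guess without a computer? The forecaster reasoned that breaking a carbon-carbon bond and an amide carbon-nitrogen bond in one neutral molecule, with no outside help, should demand a lot of energy. It expected a high barrier on those grounds. The forecaster pictured C1-C3 as a plain single bond that would stretch a good deal and give up much of its order. It thought that N8-C1 would have extra bonding from amide conjugation and would need to persist as an anchor for N8, so that it should stretch only modestly. The forecaster concluded that C1-C3 would be the more advanced of the two.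

Whose numbers can test this, and of what kind are they?

The RGD1 data set reports no path followed from this saddle point at a DFT level; it assigned the saddle point to this reaction with a trained classifier. The saddle point and the energies are the set's: electronic energies at B3LYP-D3/TZVP in the gas phase, each side as the set optimised it, each molecule on its own. Ours, at B3LYP-D3(BJ)/def2-SVP on the set's geometries, are the bond orders (Wiberg, IAO basis) and the IAO charges.

How long are the three sides of the ring? The calculation gives N8-C3 at 1.80 Å and C1-C3 at 1.86 Å and N8-C1 at 1.59 Å at the transition state. On the carbon-carbon distance: the forecast of 2.02 Å for C1-C3 came out 0.16 Å too long. On the carbon-nitrogen distance: the forecast of 1.66 Å for N8-C1 came out 0.07 Å too long, which counts as a hit.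

Lengths alone do not say how much of each change is done. On the shares of change: C1-C3 has made 49% of its change in bond order, and N8-C1 has made 37% of its change in bond order. For the new bond, N8-C3 has made 48% of its change in bond order. On the breaking carbon-carbon bond and the new bond: C1-C3 and N8-C3 are about equally far along at the transition state. On the two breaking bonds: the blind forecast that C1-C3 would be further along than N8-C1 at the transition state has the numbers leaning in its favour: they put C1-C3 ahead, though not by enough on every measure for a firm call. On where the saddle point stands between the two sides: the transition state is central.

How high is the climb? The calculation gives a barrier of 71.7 kcal/mol above the reactant. On that height: the blind forecast of 52.0 kcal/mol for the barrier came out 19.7 kcal/mol too low. How do the two sides compare? The calculation gives an 8.7 kcal/mol reaction energy. For the way back the calculation gives a reverse barrier above the separate products that comes to 63.0 kcal/mol.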